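`C[C:6](C)=[C:9]=O.CC(C(C)C)=[C:2]=[O:1]`

Two methyl groups sit on C6 of `C[C:6](C)=[C:9]=O`, which is dimethylketene; C6 is doubly bonded to C9, and C9 in turn carries a terminal oxygen. The other reactant, `CC(C(C)C)=[C:2]=[O:1]`, is also a ketene. Its carbon C2 is doubly bonded to the oxygen O1 and, on its other side, to a carbon that bears one methyl group and one isopropyl group. That substituted carbon stands next to C2 and takes part in none of the bond changes. Four atoms react, then: C6 and C9 from dimethylketene, C2 and O1 from the other ketene. None of the four carries a hydrogen.

The two molecules join at two sites. C6-C2 forms, joining the dimethyl-substituted end of dimethylketene to the oxygen-bound carbon of the other ketene. C9-O1 forms as well, joining the carbon with the terminal oxygen to the oxygen of the other ketene. In the same step C6-C9 drops to a single bond and C2-O1 drops to a single bond. As drawn, these two links stay in place, so no connection present in the reactants is lost.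

The product, `C/C(=[C:2]1/[O:1][C:9](=O)[C:6]1(C)C)C(C)C`, holds a ring of four atoms, three carbons and one oxygen. C6 stands in this ring between C2 and C9 and still bears both methyl groups, which makes it a quaternary carbon. C9 keeps its terminal oxygen as a carbonyl group and stands between C6 and O1, so the ring is a lactone. O1 is the ring oxygen, bonded to C9 and C2. C2 remains doubly bonded to the carbon with the methyl and isopropyl groups, and this double bond now stands outside the ring. As drawn, these assignments describe the two ends of the step and the atoms that connect them.

37 reactions that we have computed ourselves make up a card of this reaction's class: each, as drawn, a [2+2] cycloaddition of two ketenes to a 4-alkylidene beta-lactone (the diketene type), each with a path that joins its two ends; all of them pair two disubstituted ketenes. Energies are electronic energies at ωB97M-V/def2-TZVP//B3LYP-D3(BJ)/def2-SVP in the gas phase; a barrier counts from the separated molecules. On the card the middle eight tenths of the barriers run from 12.7 kcal/mol to 23.3 kcal/mol, around a median of 16.9 kcal/mol. The card's test on itself: each member is left out in turn and given the median of the others; the mean absolute error is 3.6 kcal/mol, and 38% of the estimates lie within two kcal/mol. Left out in its turn, this reaction is given 16.8 kcal/mol. The barrier from the calculation itself is 23.4 kcal/mol. Among the card's barriers this one lies at the upper edge of the span that holds eight of ten. At 6.6 kcal/mol too low, the estimate's miss is larger than the card's mean error of 3.6 kcal/mol. At the saddle point, C6-C2 measures 1.76 Å to 2.11 Å in eight of ten of the card's reactions, 1.99 Å by the card's estimate and 1.77 Å in the calculation; C9-O1 measures 2.18 Å to 2.48 Å in eight of ten of the card's reactions, 2.35 Å by the card's estimate and 2.44 Å in the calculation. The saddle point is early, judged by how far the bond changes have come.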